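On seeing `CO[C:8](=O)[C@@:3]1(C)[CH:6]=[CH:1][C:5](C(F)(F)F)=[CH:4]1>>CO[C:8](=O)[C@H:4]1[C:3](C)=[CH:6][CH:1]=[C:5]1C(F)(F)F`, the forecaster thought straight away of the ester group that moves. The step drawn here, read from left to right, is a [1,5]-sigmatropic shift of an acyl group around a cyclopentadiene ring.

Read the drawing atom by atom. C8 is the ester carbon. On the left it sits on C3, the ring carbon that also carries the methyl group, and on the right it sits on C4, the next carbon round the ring. C8-C3 breaks and C8-C4 forms in the same step. In the ring, C3-C6 and C5-C1 rise to double bonds, while C4-C5 and C1-C6 drop to single bonds. The trifluoromethyl group stays on C5 on both sides, and the methyl group stays on C3.

The forecaster pictured a transition state with C8 bridging C3 and C4. The carbonyl pi system should take up electron density in that bridged arrangement, and the forecaster reasoned that this would let an ester migrate far more readily than an alkyl group. The forecaster thought the electron deficiency at the migrating carbon would spread onto the carbonyl oxygen. The trifluoromethyl group should weaken the bridging slightly, and that should nudge the barrier up. The forecaster judged that its distance from the new bond would keep this effect small. The forecaster guessed a figure for the barrier from these points.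

Both partial bonds to C8 should be long and of like length. The forecaster reasoned that losing the quaternary centre at C3 would leave the product side somewhat lower in energy. The forecaster assumed that the group would stay uncommitted to the new carbon at the top of the path. The breaking bond C8-C3 should then be a little shorter than the forming bond C8-C4. The two distances should differ only slightly, and the forecaster concluded that the transition state would be central.

Now to the calculated path. Here the level is ωB97M-V/def2-TZVP//B3LYP-D3(BJ)/def2-SVP in the gas phase, energies are told in electronic energy and a barrier is measured from the minimum at the reactant end of the path, save where something else is named. The path runs in one stage. The calculation gives a barrier of 29.7 kcal/mol in electronic energy above the minimum at the reactant end of the path at ωB97M-V/def2-TZVP//B3LYP-D3(BJ)/def2-SVP in the gas phase. The blind forecast of 24.0 kcal/mol for the barrier in electronic energy above the minimum at the reactant end of the path at ωB97M-V/def2-TZVP//B3LYP-D3(BJ)/def2-SVP in the gas phase came out 5.7 kcal/mol too low.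

Next come the two bonds at C8. The optimised reactant has C8-C3 at 1.53 Å at the reactant end of the path, and the saddle point has C8-C3 at 1.92 Å at the transition state. The forecast of 2.12 Å for C8-C3 came out 0.20 Å too long. On the other side of C8, the optimised product has C8-C4 at 1.53 Å at the product end of the path, and the saddle point has C8-C4 at 1.91 Å at the transition state. The forecast of 2.22 Å for C8-C4 came out 0.31 Å too long.

Lengths are one way to read the saddle point, and electron sharing between the atoms is another. The charges are IAO charges and the bond orders are of Wiberg's kind, in the IAO basis, at B3LYP-D3(BJ)/def2-SVP. At the migrating carbon the saddle point has C8-C3 with a bond order of 0.42 at the transition state and C8-C4 with a bond order of 0.40. Around the ring it has C3-C6 with a bond order of 1.30 and C5-C1 with a bond order of 1.37. Also in the ring stand C4-C5 with a bond order of 1.34 and C1-C6 with a bond order of 1.48.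

How far along the path does the saddle point stand? C8-C3 stands at 54% of its change in bond order, and C8-C4 stands at 43% of its change in bond order. On average the two forming and breaking bonds stand at 49% of their change in bond order. The blind forecast that the transition state would be central holds: this is a central transition state.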